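Which bonds have to be made and broken on the way from left to right in `CO[C@:8]12[CH:2]=[CH:6][C@H:4]([O:10][C:1]1=O)[CH:3]=[C:5]2C(F)(F)F>>CO[c:8]1[cH:2][cH:6][cH:4][cH:3][c:5]1C(F)(F)F.O=[C:1]=[O:10]`, and how high is the barrier of that step?

Two bonds break, C8-C1 and C4-O10, and none forms between atoms that were apart. As drawn, from left to right, this step is a retro-Diels-Alder loss of carbon dioxide from the bicyclic adduct of a 2-pyrone and an alkyne. The reactant `CO[C@@:8]12[CH:2]=[CH:6][C@@H:4]([CH:3]=[C:5]1C(F)(F)F)[O:10][C:1]2=O` has two bridgehead carbons, C8 and C4, joined by three bridges of two atoms each, so each of its three rings has six members. One bridge is the double bond between C2 and C6, with C2 on C8 and C6 on C4. The second is the double bond between C3 and C5, with C5 on C8 and C3 on C4, and C5 carries the trifluoromethyl group. The third is the lactone bridge: C1, the carbonyl carbon, is bonded to C8, and O10, the ring oxygen of the ester, is bonded to C4. Beyond these three bridges, C8 bears a methoxy group and C4 a hydrogen, and both bridgeheads are stereocentres as drawn. The product `CO[c:8]1[cH:2][cH:6][cH:4][cH:3][c:5]1C(F)(F)F` has a new benzene ring made of C8, C2, C6, C4, C3 and C5, with the methoxy group and the trifluoromethyl group on the neighbouring carbons C8 and C5. In `O=[C:1]=[O:10]`, O10-C1 rises to a double bond, and C1 bears two double bonds to oxygen.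

The geometries come from B3LYP-D3(BJ)/def2-SVP; the barriers, electronic energies in the gas phase, count from the reactant at its lowest located minimum. This step's barrier is 17.7 kcal/mol at M06-2X/def2-TZVP and 17.9 kcal/mol at ωB97M-V/def2-TZVP: it moves by +0.2 kcal/mol. The class's own record, 357 steps computed alike: a median move of -0.4 kcal/mol, eight of ten from -0.7 kcal/mol to -0.1 kcal/mol: this step lies over the upper end of that span. Take the barrier at M06-2X/def2-TZVP of a next step computed alike and add the median of its class; the barrier at ωB97M-V/def2-TZVP should lie within 0.3 kcal/mol of that: it held in eight of ten or more of these steps. With nothing added this step's barrier at M06-2X/def2-TZVP lies 0.2 kcal/mol from the one at ωB97M-V/def2-TZVP; the class's median brings it to 17.3 kcal/mol, which is 0.6 kcal/mol off: outside the allowance; here the barrier at M06-2X/def2-TZVP taken as it is lies nearer than the sum. The 357 steps counted include this step.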